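`C[C:1](C#N)=[N+:4]=[N-:2].C/[CH:6]=[N:5]/C`

The ring to watch has five atoms, C1, N4, N2, N5 and C6, and the reaction as drawn builds it: `C[C:1](C#N)=[N+:4]=[N-:2].C/[CH:6]=[N:5]/C>>C[C@@:1]1(C#N)[N:4]=[N:2][N:5](C)[C@@H:6]1C`

The step drawn here, read from left to right, is a 1,3-dipolar cycloaddition of a diazo compound to an imine.

In the diazo compound, C1 carries a methyl group and a cyano group and is double-bonded to N4, which bears the positive formal charge. The terminal nitrogen N2 bears the negative one. In the imine, C6 carries a methyl group and a hydrogen, N5 carries a methyl group, and a double bond joins the two.

Two bonds form, C1-C6 and N2-N5. Each joins one end of the diazo chain to one end of the imine bond, so a five-membered ring closes. C1-N4 drops to a single bond, and C6-N5 drops to a single bond. N4-N2 is drawn double on both sides of the arrow. In the drawn ring the formal charges are gone, and the cyano group and the three methyl groups stand outside the ring as substituents. C1 is now bonded to its methyl group, its cyano group, N4 and C6, and C6 to its methyl group, its hydrogen, N5 and C1. Both carbons are drawn as stereocentres.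

Two conventions are needed from here on. The bond orders are of Wiberg's kind, in the IAO basis. Unless something else is named, barriers are counted from the complex of the two partners and given in electronic energy, in the gas phase, at B3LYP-D3(BJ)/def2-SVP.

The transition state comes next. Where on the path does it lie? 41% of the stretch of the path in which the bonds change lies before the transition state.

How high is the transition state? The calculation puts the climb at a barrier of 26.4 kcal/mol at B3LYP-D3(BJ)/def2-SVP in the gas phase, in electronic energy, above the complex of the two partners. Right beside it stands a barrier of 27.5 kcal/mol at ωB97M-V/def2-TZVP//B3LYP-D3(BJ)/def2-SVP in the gas phase, in electronic energy, above the complex of the two partners.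

Now the two new bonds can be looked at in the ring. What do C1-C6 and N2-N5 look like at the top of the climb? 41% of the way along the stretch of the path in which the bonds change, the electronic energy at B3LYP-D3(BJ)/def2-SVP in the gas phase lies 26.4 kcal/mol above the complex of the two partners; C1-C6 measures 2.13 Å (bond order 0.42), N2-N5 measures 2.06 Å (0.38).

How far have the forming bonds come at that saddle point? At the transition state the two forming bonds stand, on average, at 38% of their change in bond order; under 40% counts as early and over 60% as late, so it is early; the per cent of the stretch measures something else, the place on the way.

The shape of the profile is plain: the path has a single stage.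

Where do C1-C6 and N2-N5 stand further on, past the saddle point? 98% of the way along the stretch of the path in which the bonds change, the electronic energy at B3LYP-D3(BJ)/def2-SVP in the gas phase lies 7.1 kcal/mol below the complex of the two partners; C1-C6 measures 1.58 Å (bond order 0.94), N2-N5 measures 1.43 Å (1.07).

The path goes on beyond the point at 98% of that stretch: the energy there is still 8.9 kcal/mol above the minimum at the product end of the path. The calculation gives a -16.0 kcal/mol reaction energy at B3LYP-D3(BJ)/def2-SVP in the gas phase, in electronic energy, between the minima at the two ends of the path.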